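How do the atoms around the carbonyl carbon of this molecule rearrange in this step, and what stands on each side?

Start with the groups on the reacting atoms in the step as drawn: `COc1ccc([C:2](=[O:5])[SiH:3](C)C)cc1>>COc1ccc([C:2][O:5][SiH:3](C)C)cc1`. As drawn, from left to right, this step is a 1,2-shift of silicon from carbon to oxygen in an acylsilane.

On the left stands the acylsilane, `COc1ccc([C:2](=[O:5])[SiH:3](C)C)cc1`. Its carbonyl carbon, C2, has three partners: O5 through a double bond, Si3 through a single bond, and a benzene ring. That ring carries a methoxy group at the position para to C2. Besides its bond to C2, Si3 carries one hydrogen and two methyl groups. O5 has C2 as its sole partner.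

On the right stands `COc1ccc([C:2][O:5][SiH:3](C)C)cc1`, a carbene as drawn, with the same atoms as the acylsilane and no formal charge on either side. Its C2 has two partners, the ring and O5, and bears no hydrogen. O5 now bridges C2 and Si3, which makes it the oxygen of a silyl ether.

Three bonds differ between the two drawings. Si3-C2 breaks. Si3-O5 forms as a new bond. C2-O5 drops to a single bond.

All energies are electronic energies in the gas phase; each reaction energy is taken between the reactant and the product, each at its lowest located minimum; both levels are run on one set of geometries, from B3LYP-D3(BJ)/def2-SVP. The reaction energy of this step is 30.0 kcal/mol at B3LYP-D3(BJ)/def2-SVP, 23.1 kcal/mol at ωB97M-V/def2-TZVP: the reaction energy shifts by -6.9 kcal/mol. For this class (105 counted steps), the median shift is -6.6 kcal/mol, with eight of ten between -6.9 kcal/mol and -6.3 kcal/mol; this step is among those counted and lies at the lower end of that span. For a further step in this class, its reaction energy at B3LYP-D3(BJ)/def2-SVP less 6.6 kcal/mol stands for the one at ωB97M-V/def2-TZVP, with a margin of 0.3 kcal/mol, as far as that span reaches from the median; what the margin covers is the shift's spread among the counted steps, not the error of either level. This step by the rule: 30.0 kcal/mol less 6.6 kcal/mol comes to 23.4 kcal/mol; the calculation at ωB97M-V/def2-TZVP has 23.1 kcal/mol; the difference, 0.3 kcal/mol, is inside the margin.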